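`C1C[C:3](=[O+:6][O-:1])C1.Clc1ccccc1C[OH:5]`

Which bonds does this step make and lose, and what margin does its outcome leave for a further step of its class? The reacting carbon C3 in `C1C[C:3](=[O+:6][O-:1])C1.Clc1ccccc1C[OH:5]>>Clc1ccccc1C[O:5][C:3]1([O:6][OH:1])CCC1` carries two ring methylene groups and O6; O6 bears a formal positive charge and is joined to the terminal O1, which bears a formal negative charge. On the other partner, O5 carries H5 and a methylene group, and that methylene group stands on a benzene ring. The chlorine sits on the ring carbon next to the one bearing the methylene group. The step drawn here, read from left to right, is an addition of the O-H bond of a single water or alcohol molecule across a carbonyl oxide, computed in the gas phase.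

The left side holds two molecules. One is a carbonyl oxide whose carbonyl carbon belongs to a four-membered ring of carbons. The other is an ortho-chlorobenzyl alcohol. The right side holds one neutral molecule, a hydroperoxide that joins both partners. On the product side, C3-O5 is a new bond and O1-H5 is a new bond. O5-H5 is lost, and C3-O6 drops to a single bond. H5 passes from O5 to O1, and O1 with H5 forms the hydroperoxy end on O6. C3 is now bonded to four atoms, and both O5 and O6 stand on it. The formal charges drawn on O6 and O1 are absent from the product.

All energies are electronic energies in the gas phase; by reaction energy is meant the difference between the separate, relaxed molecules of the two sides; the two levels differ in how the energy is computed, not in the structures: the geometries are those of B3LYP-D3(BJ)/def2-SVP. From M06-2X/def2-TZVP to ωB97M-V/def2-TZVP this step's reaction energy goes from -51.7 kcal/mol to -51.0 kcal/mol; the shift is +0.7 kcal/mol. Among the 124 steps counted for this class, the shift has its median at +1.6 kcal/mol; +0.6 kcal/mol to +2.2 kcal/mol holds eight of ten; this step, one of those counted, lies inside that span. For a further step of this class, the estimate of the reaction energy at ωB97M-V/def2-TZVP is the value at M06-2X/def2-TZVP plus 1.6 kcal/mol, give or take 1.0 kcal/mol, that span's farthest reach from its median; the margin tells how well the one level can stand in for the other in this class, not how accurate either is; the margin, 1.0 kcal/mol, is more than half of the median's 1.6 kcal/mol: the rule tells which way the reaction energy shifts rather than by how much. On this step: -51.7 kcal/mol plus 1.6 kcal/mol gives -50.1 kcal/mol, where ωB97M-V/def2-TZVP gives -51.0 kcal/mol; the difference, 0.9 kcal/mol, is inside the margin; taken over unchanged, the value at M06-2X/def2-TZVP would lie 0.7 kcal/mol from the one at ωB97M-V/def2-TZVP: closer than the rule's estimate.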